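`COc1ccc([C:4]#[N+:7][O-:8])cc1.C1[CH:1]=[CH:3]1`

Let us draw the ring in which everything happens: C1, C3, O8, N7 and C4, a ring of five atoms at the transition state. Three of them come from `COc1ccc([C:4]#[N+:7][O-:8])cc1`, where C4 carries the methoxyphenyl group and is drawn with a triple bond to N7, which carries the formal positive charge beside the negative O8. The other two are the alkene carbons of `C1[CH:1]=[CH:3]1`. Two bonds form: C4-C1 forms and O8-C3 forms. C1-C3 drops to a single bond, C4-N7 drops to a double bond, and the cyclopropane ring stays attached to the new ring in `COc1ccc(C2=NO[C@H]3C[C@@H]23)cc1`.

How high is this one saddle point, and how many different answers can we honestly write on the board? We settle a convention for the board: barriers are counted from the separated molecules; unless something else is named they are given in electronic energy, in the gas phase, at ωB97M-V/def2-TZVP//B3LYP-D3(BJ)/def2-SVP.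

In that convention we find a barrier of 9.6 kcal/mol in electronic energy above the separated molecules at ωB97M-V/def2-TZVP//B3LYP-D3(BJ)/def2-SVP in the gas phase. Now we walk through the kinds of energy. Next on the board, going from electronic energy to electronic energy with zero-point energy at B3LYP-D3(BJ)/def2-SVP in the gas phase moves the barrier, counted from the separated molecules, by 0.8 kcal/mol, which counts as about the same. For the thermal terms, going from electronic energy to enthalpy at B3LYP-D3(BJ)/def2-SVP in the gas phase moves the barrier, counted from the separated molecules, by 0.3 kcal/mol, which counts as about the same.

The free energy of activation is the difference in free energy between the transition state and the chosen starting point, and it is the quantity that enters the rate constant. In the calculation, going from electronic energy to free energy (harmonic, 1 atm) at B3LYP-D3(BJ)/def2-SVP in the gas phase raises the barrier, counted from the separated molecules, by 12.4 kcal/mol. We write beside it a barrier of 22.0 kcal/mol in free energy (harmonic, 1 atm) above the separated molecules at ωB97M-V/def2-TZVP//B3LYP-D3(BJ)/def2-SVP in the gas phase. With the other handling of the soft vibrations we have a barrier of 22.5 kcal/mol in free energy (low modes after Grimme, 1 atm) above the separated molecules at ωB97M-V/def2-TZVP//B3LYP-D3(BJ)/def2-SVP in the gas phase. Changing the standard state as well, we arrive at a barrier of 20.6 kcal/mol in free energy (low modes after Grimme, 1 M) above the separated molecules at ωB97M-V/def2-TZVP//B3LYP-D3(BJ)/def2-SVP in the gas phase.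

Now the other question: from where do we count? The two molecules can meet before any bond changes, and we may put our zero there. Beside the very first number we now write a barrier of 13.3 kcal/mol in electronic energy above the complex of the two partners at ωB97M-V/def2-TZVP//B3LYP-D3(BJ)/def2-SVP in the gas phase. For the same starting point we also have a barrier of 15.2 kcal/mol in free energy (low modes after Grimme, 1 M) above the complex of the two partners at ωB97M-V/def2-TZVP//B3LYP-D3(BJ)/def2-SVP in the gas phase.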